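`O=[C:2]1[CH2:8][C@:6](C2OCCO2)(C(F)(F)F)[O:9]1>>O=[C:2]=[CH2:8].FC(F)(F)[C:6](C1OCCO1)=[O:9]`

`O=C(C(F)(F)F)[C@:6]1(C(F)(F)F)[CH2:8][C:2](=O)[O:9]1>>O=[C:2]=[CH2:8].O=C(C(F)(F)F)[C:6](C(F)(F)F)=[O:9]`

As drawn, from left to right, either reaction is a [2+2] cycloreversion of a beta-lactone to a ketene and a carbonyl compound.

The two structures differ in one group, the one on C6: the 1,3-dioxolan-2-yl member carries there a five-membered ring of three carbons and two oxygens, bonded through the carbon that stands between its two oxygens, and the trifluoroacetyl member carries a carbonyl group whose carbon bears a trifluoromethyl group. Each reactant is a beta-lactone, a four-membered ring of three carbons and one oxygen. The ring runs from the carbonyl carbon C2 through the methylene carbon C8 to the quaternary carbon C6 and on to the ring oxygen O9, which is bonded back to C2. Beside the varied group, C6 bears a trifluoromethyl group in both members. In both reactions two bonds break, C8-C6 and O9-C2. C8-C2 rises to a double bond, and C6-O9 rises to a double bond. The varied group stands directly on a reacting atom: C6 is one end of the breaking bond C8-C6. One product is common to both members: ketene, made up of C2, its carbonyl oxygen and C8. The other product holds C6 as a ketone carbon with O9 as its oxygen, flanked by the trifluoromethyl group and the varied group: a trifluoromethyl ketone bearing the dioxolane ring in the 1,3-dioxolan-2-yl member, and in the trifluoroacetyl member a diketone with adjacent carbonyl groups, each bonded to a trifluoromethyl group.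

One set of geometries, from B3LYP-D3(BJ)/def2-SVP, serves both kinds of energy, and the harmonic frequencies come from there too; every barrier below is computed at B3LYP-D3(BJ)/def2-SVP in the gas phase; both members' barriers are counted from the reactant at its lowest located minimum; which barrier is the lower is said only for gaps over 1.0 kcal/mol; a free energy here means 298.15 K and an ideal gas at 1 atm for every molecule.

For the 1,3-dioxolan-2-yl member the barrier in electronic energy is 53.7 kcal/mol, for the trifluoroacetyl member it is 52.6 kcal/mol; the trifluoroacetyl member's is the lower by 1.1 kcal/mol.

The barriers in free energy are 50.4 kcal/mol for the 1,3-dioxolan-2-yl member and 48.8 kcal/mol for the trifluoroacetyl member, a gap of 1.6 kcal/mol with the trifluoroacetyl member as the lower.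

The 1,3-dioxolan-2-yl member's barrier moves by -3.3 kcal/mol from electronic energy to free energy, the trifluoroacetyl member's by -3.8 kcal/mol; the gap between the two, counted as the trifluoroacetyl member's barrier less the 1,3-dioxolan-2-yl member's, changes from -1.1 kcal/mol to -1.6 kcal/mol, by 0.5 kcal/mol.

Among 170 counted pairs that 138 reactions of the class form, a gap moves by 0.5 kcal/mol in the median where a barrier moves by 3.4 kcal/mol (sizes alone), and by 0.8 kcal/mol or less in eight pairs of ten; where the gap is called in electronic energy, in 129 pairs, the order holds in free energy in 115, turns in none and is too close to call in 14; the count holds this pair too.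

If a further pair of this class is in question, the estimate of the gap in free energy is the gap in electronic energy, to within 0.8 kcal/mol in eight cases of ten; against a gap's 0.5 kcal/mol, a barrier's own median move is 3.4 kcal/mol: twice as much or more; what is counted is how the change of the kind of energy carries through a pair, not the error of the harmonic treatment.

This pair's own move of the gap, 0.5 kcal/mol, lies within the 0.8 kcal/mol of eight in ten; the pair's order holds: the trifluoroacetyl member has the lower barrier in electronic energy and in free energy.

How often such an estimate holds was counted on some computed cases of the class; for further cases it may hold less often.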